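`C/[C:5]([CH3:6])=[C:10](\C)[N-:3][N+:9]#[C:2]c1cccc(C#N)c1`

H6-C6 has to break and H6-C2 has to form; these are the only two bonds drawn as made or broken in `C/[C:5]([CH3:6])=[C:10](\C)[N-:3][N+:9]#[C:2]c1cccc(C#N)c1>>C[C:5](=[CH2:6])/[C:10](C)=[N:3]\[N:9]=[CH:2]\c1cccc(C#N)c1`. Take nothing on trust and read the atoms off the drawing. On the left, H6 sits on C6, a methyl carbon attached to C5. C5 carries a second methyl group and is double-bonded to C10. C10 carries a methyl group of its own and is joined to N3, which bears the negative charge. N3 is joined to N9, which bears the positive charge, and N9 is triply bonded to C2, which carries the benzene ring with its cyano group. On the right, C2 carries the former H6 and that ring, C6 is a methylene end on C5, and the drawn charges on N3 and N9 are gone. The chain runs C6, C5, C10, N3, N9, C2, and H6 has to pass from one end of it to the other. The drawing demands further changes: C6-C5 rises to a double bond, C10-N3 rises to a double bond, and C5-C10 drops to a single bond. N9-C2 is drawn triple on the left and double on the right.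

The step drawn here, read from left to right, is a [1,6] shift of hydrogen from a methyl group, cis to the dipole on the far carbon of the vinyl group, to the nitrile carbon of an N-vinyl nitrile imine, giving an azine. This shift is one of two rival steps of this nitrile imine, and this calculation does not show it to beat the other, ring closure to a 4H-pyrazole.

Any number here needs its terms fixed. Unless the sentence names something else, read every energy as electronic energy at B3LYP-D3(BJ)/def2-SVP in the gas phase and every barrier as measured from the minimum at the reactant end of the path. Likewise, by bond order is meant the Wiberg bond order in the IAO basis. The path runs in one stage.

Now the two bonds that carry H6. How long are H6-C2 and H6-C6 on the way up? Once 25% of the stretch of the path in which the bonds change lies behind, the electronic energy at B3LYP-D3(BJ)/def2-SVP in the gas phase has come to 13.3 kcal/mol above the minimum at the reactant end of the path; H6-C2 measures 1.77 Å (bond order 0.11), H6-C6 measures 1.13 Å (0.83).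

A sceptic wants the summit located. Where does the transition state lie? The transition state comes at 50% of the stretch of the path in which the bonds change. How far have the bond changes come there? Judged by how far the bond changes have come at the transition state, 44% on average (under 40% early, over 60% late), the transition state is central; the per cent of the stretch says where it lies on the way, which is another measure. And how high does that summit stand? The calculation gives an 18.5 kcal/mol barrier above the minimum at the reactant end of the path, in electronic energy at B3LYP-D3(BJ)/def2-SVP in the gas phase. Beside it stands a 21.2 kcal/mol barrier above the minimum at the reactant end of the path, in electronic energy at ωB97M-V/def2-TZVP//B3LYP-D3(BJ)/def2-SVP in the gas phase.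

The summit is passed, but does that settle the question of who holds H6? Which of C2 and C6 has it on the way down? Once 77% of the stretch of the path in which the bonds change lies behind, the electronic energy at B3LYP-D3(BJ)/def2-SVP in the gas phase has come to 6.2 kcal/mol above the minimum at the reactant end of the path; H6-C2 measures 1.11 Å (bond order 0.82), H6-C6 measures 1.79 Å (0.09). The path goes on beyond the point at 77% of that stretch: the energy there is still 32.4 kcal/mol above the minimum at the product end of the path. The calculation finds a reaction energy of -26.2 kcal/mol between the minima at the two ends of the path, in electronic energy at B3LYP-D3(BJ)/def2-SVP in the gas phase.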